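`CC(C)(C)[N+:6]([B-:3](Cl)(Cl)[CH2:2][CH:8]=[CH2:7])=[CH2:4]`

Six atoms form the ring in which the bonds change, and a sceptic counts them one by one: C2, C8, C7, C4, N6 and B3. Check everything below against the drawing: `CC(C)(C)[N+:6]([B-:3](Cl)(Cl)[CH2:2][CH:8]=[CH2:7])=[CH2:4]>>CC(C)(C)[N:6]([B:3](Cl)Cl)[CH2:4][CH2:7][CH:8]=[CH2:2]`. As drawn, from left to right, this step is a transfer of the allyl group from boron to the imine carbon within the adduct of an allylborane with an imine, over a ring of six, giving an aminoborane.

Walk round the reactant. B3 carries two chlorine atoms and a formal minus charge, and it is bonded to N6 and to C2. N6 carries the tert-butyl group and a formal plus charge, and a double bond joins it to the methylene C4. From C2 the chain runs on to C8, and a double bond joins C8 to the terminal C7. C7 and C4 are the two ring atoms with no bond between them.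

Now read the product the same way. C7-C4 forms. C2-B3 breaks. C8-C2 rises to a double bond, C7-C8 drops to a single bond, and N6-C4 drops to a single bond. In the product B3 and N6 carry no formal charge, B3 keeps its two chlorine atoms, and the chain hangs from N6 through C4, with C2 as its methylene end.

Anything beyond the drawing has to come from the calculation, and a sceptic asks for its terms ahead of its values. Here, energies are given in electronic energy at B3LYP-D3(BJ)/def2-SVP in the gas phase and a barrier is counted from the minimum at the reactant end of the path, unless something else is named. Also, bond orders are Wiberg bond orders in the IAO basis and charges are IAO charges.

The two atoms to check are C7 and C4. How far apart are they near the opening of the stretch of path in which the bonds change, and how long is C2-B3 there? 4% into the stretch of the path in which the bonds change, the electronic energy at B3LYP-D3(BJ)/def2-SVP in the gas phase stands at 4.5 kcal/mol above the minimum at the reactant end of the path; C7-C4 is 2.63 Å long (bond order 0.08), C2-B3 is 1.67 Å long (0.86).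

The next thing to pin down is the saddle point. There the six ring atoms lie roughly as in the boat form of cyclohexane, not as in its chair form. Where on the path does the transition state lie? The transition state is reached at 48% of the stretch of the path in which the bonds change. By what measure, though, is such a place to be judged? Early or late is judged here by the bond orders: on average the two forming and breaking bonds have come 46% of their way at the transition state (early under 40%, late over 60%), which makes it central; the place on the way, in per cent of the stretch, is a second measure.

How high does that saddle point stand? The climb comes out as a barrier of 15.5 kcal/mol in electronic energy above the minimum at the reactant end of the path at B3LYP-D3(BJ)/def2-SVP in the gas phase. Beside it stands a barrier of 20.0 kcal/mol in electronic energy above the minimum at the reactant end of the path at ωB97M-V/def2-TZVP//B3LYP-D3(BJ)/def2-SVP in the gas phase. The path runs in one stage.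

Back to the same two bonds, C7-C4 and C2-B3. What are they worth towards the close of the stretch? 97% into the stretch of the path in which the bonds change, the electronic energy at B3LYP-D3(BJ)/def2-SVP in the gas phase stands at 7.4 kcal/mol below the minimum at the reactant end of the path; C7-C4 is 1.59 Å long (bond order 0.94), C2-B3 is 2.59 Å long (0.06). The path goes on beyond the point at 97% of that stretch: the energy there is still 11.5 kcal/mol above the minimum at the product end of the path. The calculation sets the step at a reaction energy of -18.9 kcal/mol in electronic energy between the minima at the two ends of the path at B3LYP-D3(BJ)/def2-SVP in the gas phase.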